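`Cl[c:4]1o[cH:8][cH:5][cH:6]1.C1COC([CH:7]=[O:1])O1`

One change only: the group on the aldehyde carbon C7 is 1,3-dioxolan-2-yl in one member, `O=CC1OCCO1`, and 2-chlorophenyl in the other, `O=Cc1ccccc1Cl`. The second molecule is the same in both, the chlorinated furan `Clc1ccco1`. Drawn for the 1,3-dioxolan-2-yl member, the step is `Cl[c:4]1o[cH:8][cH:5][cH:6]1.C1COC([CH:7]=[O:1])O1>>Cl[C@:4]12O[C@H:8]([CH:5]=[CH:6]1)[C@@H:7](C1OCCO1)[O:1]2`.

Reading the drawing: C8-C7 forms between a ring carbon of the furan and the aldehyde carbon, and C4-O1 forms between the chlorine-bearing ring carbon and the aldehyde oxygen. C5-C6 rises to a double bond. C8-C5 drops to a single bond, C6-C4 drops to a single bond, and C7-O1 drops to a single bond. In the products, `Cl[C@@:4]12[CH:6]=[CH:5][C@@H:8](O1)[C@@H:7](C1OCCO1)[O:1]2` and `Clc1ccccc1[C@@H:7]1[O:1][C@@:4]2(Cl)[CH:6]=[CH:5][C@@H:8]1O2`, C4 carries chlorine and two oxygens, and a new five-membered ring contains C4, O1, C7, C8 and the old ring oxygen.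

So the varied group sits directly on an atom that gains a bond, and O1 is its neighbour once removed. What does the swap do to the barrier? And at the transition state, what happens at each of the two new bonds?

Energies come next: the level is ωB97M-V/def2-TZVP//B3LYP-D3(BJ)/def2-SVP in the gas phase, the energies are given in electronic energy and a barrier is counted from the separated molecules, unless something else is named. In the calculation, from the 2-chlorophenyl member to the 1,3-dioxolan-2-yl member the barrier in electronic energy above the separated molecules at ωB97M-V/def2-TZVP//B3LYP-D3(BJ)/def2-SVP in the gas phase goes down by 1.8 kcal/mol, from 21.5 kcal/mol to 19.7 kcal/mol.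

Now the transition states, where the reacting atoms form a ring of six atoms, exo, in both members. For the bond talk, by bond order is meant the Wiberg bond order in the IAO basis, by charge the IAO charge, at B3LYP-D3(BJ)/def2-SVP. The group stands on C7. The next bond to ask about is C8-C7. The optimised structures have it this way: C8-C7 at the transition state of the 2-chlorophenyl member, 1.88 Å, is longer than that bond at the transition state of the 1,3-dioxolan-2-yl member, 1.84 Å. How long is the other new bond, the one at the aldehyde oxygen? Here C4-O1 at the transition state of the 2-chlorophenyl member, 1.98 Å, is shorter than that bond at the transition state of the 1,3-dioxolan-2-yl member, 2.05 Å. Looking inside the 1,3-dioxolan-2-yl member, at the transition state of the 1,3-dioxolan-2-yl member, C4-O1 is less advanced than C8-C7. Along the path, the transition state is central in both members. One look at the reacting atoms themselves: the two members are about the same in the charge on C8, the charge on C4, the charge on C7 and the charge on O1, all at the transition state.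

Then the end of the step, where the reaction energy in electronic energy between the separate, relaxed molecules of the two sides at ωB97M-V/def2-TZVP//B3LYP-D3(BJ)/def2-SVP in the gas phase for the 1,3-dioxolan-2-yl member, -4.6 kcal/mol, is lower than that for the 2-chlorophenyl member, -1.5 kcal/mol. For comparison, the barrier in electronic energy above the separated molecules at B3LYP-D3(BJ)/def2-SVP in the gas phase for the 1,3-dioxolan-2-yl member, 17.4 kcal/mol, is lower than that for the 2-chlorophenyl member, 20.9 kcal/mol.

Which distance at the transition state goes with the barrier in this pair?

In this pair the lower barrier in electronic energy above the separated molecules at ωB97M-V/def2-TZVP//B3LYP-D3(BJ)/def2-SVP in the gas phase goes with the longer C4-O1 distance at the transition state.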